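In `CC[C:8](=[CH2:7])[CH2:4][O:2][S@@:5](C)=O` the methylene carbon C4 is bonded to O2, and O2 is bonded to the sulfur S5. S5 carries a methyl group and a second oxygen by a double bond. C8, next to C4, carries an ethyl group and is joined by a double bond to the terminal methylene C7.

The product as drawn is `CC[C:8]([CH2:7][S@:5](C)(=O)=[O:2])=[CH2:4]`. Here C7 is bonded to S5, and S5 carries the methyl group and two doubly bonded oxygens. C8 keeps the ethyl group, and its double bond runs to C4, now a terminal methylene.

Which bonds change? C7-S5 forms and C4-O2 breaks. C7-C8 drops to a single bond, C8-C4 rises to a double bond, and O2-S5 rises to a double bond. The step drawn here, read from left to right, is a [2,3] rearrangement of an allyl sulfinate to an allyl sulfone.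

What links the two ends of the chain on the way? At the saddle point the reacting atoms form a ring of five atoms, running through C4, O2, S5, C7 and C8.

The saddle point and the minima on both sides were optimised at B3LYP-D3(BJ)/def2-SVP, the geometry's own level, and every other level here is a single point on those geometries. How far, and in which direction, does the barrier of this saddle point shift from level to level? How high is it at each level? And what is the reaction energy at each? Here the level is B3LYP-D3(BJ)/def2-SVP in the gas phase, energies are told in electronic energy and a barrier is measured from the reactant at its lowest located minimum, save where something else is named.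

Start with the single point that changes the basis set alone: going from B3LYP-D3(BJ)/def2-SVP to B3LYP-D3(BJ)/6-31G(d)//B3LYP-D3(BJ)/def2-SVP, in electronic energy in the gas phase, lowers the barrier, counted from the reactant at its lowest located minimum, by 2.3 kcal/mol. The second single point changes functional and basis set: going from B3LYP-D3(BJ)/def2-SVP to M06-2X/6-311+G(d,p)//B3LYP-D3(BJ)/def2-SVP, in electronic energy in the gas phase, raises the barrier, counted from the reactant at its lowest located minimum, by 5.8 kcal/mol.

How high, then, are the barriers themselves? One set of structures, the saddle point and the minima on both sides as optimised at B3LYP-D3(BJ)/def2-SVP, gives a barrier in electronic energy above the reactant at its lowest located minimum in the gas phase of 35.7 kcal/mol at B3LYP-D3(BJ)/def2-SVP, 33.4 kcal/mol at B3LYP-D3(BJ)/6-31G(d) and 41.5 kcal/mol at M06-2X/6-311+G(d,p).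

That leaves the two ends of the step. For the change from the sulfinate to the sulfone, the calculation arrives at a reaction energy that comes to 1.8 kcal/mol in electronic energy between the reactant and the product, each at its lowest located minimum at B3LYP-D3(BJ)/def2-SVP in the gas phase. Next in the same order of levels comes a reaction energy that comes to -2.3 kcal/mol in electronic energy between the reactant and the product, each at its lowest located minimum at B3LYP-D3(BJ)/6-31G(d)//B3LYP-D3(BJ)/def2-SVP in the gas phase. The third value is a reaction energy that comes to -0.6 kcal/mol in electronic energy between the reactant and the product, each at its lowest located minimum at M06-2X/6-311+G(d,p)//B3LYP-D3(BJ)/def2-SVP in the gas phase. Outside that comparison, ωB97M-V/def2-TZVP, which benchmarks usually find more accurate, gives this step a barrier of 36.4 kcal/mol and a reaction energy of -13.2 kcal/mol on the same geometries.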